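`C1CC12[CH:6]=[CH:1][CH:9]=[CH:2]2.c1cc(C[CH:5]=[O:7])co1`

The aldehyde carbon C5 carries the oxygen O7, one hydrogen and a methylene group, and that methylene group joins a furan ring. In the other molecule, a five-membered ring has C6 and C2 bonded to a spiro carbon that also belongs to a cyclopropane ring, with C1 and C9 between them. The reaction as drawn is `C1CC12[CH:6]=[CH:1][CH:9]=[CH:2]2.c1cc(C[CH:5]=[O:7])co1>>c1cc(C[C@H:5]2[C@@H:6]3C4(CC4)[C@@H:2]([CH:9]=[CH:1]3)[O:7]2)co1`. Two bonds form, C6-C5 and C2-O7. C5-O7 drops to a single bond, C6-C1 drops to a single bond, C9-C2 drops to a single bond, and C1-C9 rises to a double bond. The step drawn here, read from left to right, is a hetero-Diels-Alder reaction of a diene with a heterodienophile.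

The forecaster reasoned that the aldehyde would be an unactivated partner. It reasoned that the methylene spacer would keep the furan ring out of conjugation with C5. The forecaster judged that a plain aldehyde would be a poor partner for a neutral diene. It therefore expected a higher barrier than a conjugated partner would face. The forecaster reasoned that the strong carbonyl pi bond and the new bridged ring would keep the step less downhill than an all-carbon cycloaddition. It still expected the step to run downhill.

Here the level is ωB97M-V/def2-TZVP//B3LYP-D3(BJ)/def2-SVP in the gas phase, energies are told in electronic energy and a barrier is measured from the separated molecules, save where something else is named. The calculation finds a 21.2 kcal/mol barrier at ωB97M-V/def2-TZVP//B3LYP-D3(BJ)/def2-SVP in the gas phase, in electronic energy, above the separated molecules. For this climb, the blind forecast of 27.0 kcal/mol for the barrier in electronic energy above the separated molecules at ωB97M-V/def2-TZVP//B3LYP-D3(BJ)/def2-SVP in the gas phase proved 5.8 kcal/mol too high.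

The same saddle point can be quoted in other kinds of energy. With zero-point energy included, the step shows a 23.0 kcal/mol barrier at ωB97M-V/def2-TZVP//B3LYP-D3(BJ)/def2-SVP in the gas phase, in electronic energy with zero-point energy, above the separated molecules. The enthalpy of activation is the enthalpy of the transition state minus that of the reactants, with zero-point and thermal energy included. Enthalpy gives a 22.1 kcal/mol barrier at ωB97M-V/def2-TZVP//B3LYP-D3(BJ)/def2-SVP in the gas phase, in enthalpy, above the separated molecules. Harmonic free energy gives a 36.6 kcal/mol barrier at ωB97M-V/def2-TZVP//B3LYP-D3(BJ)/def2-SVP in the gas phase, in free energy (harmonic, 1 atm), above the separated molecules. Treating the low modes after Grimme yields a 37.0 kcal/mol barrier at ωB97M-V/def2-TZVP//B3LYP-D3(BJ)/def2-SVP in the gas phase, in free energy (low modes after Grimme, 1 atm), above the separated molecules. At the other standard state, the harmonic treatment comes to a 34.7 kcal/mol barrier at ωB97M-V/def2-TZVP//B3LYP-D3(BJ)/def2-SVP in the gas phase, in free energy (harmonic, 1 M), above the separated molecules. The treatment after Grimme at that standard state comes to a 35.1 kcal/mol barrier at ωB97M-V/def2-TZVP//B3LYP-D3(BJ)/def2-SVP in the gas phase, in free energy (low modes after Grimme, 1 M), above the separated molecules.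

The step ends with a -8.9 kcal/mol reaction energy at ωB97M-V/def2-TZVP//B3LYP-D3(BJ)/def2-SVP in the gas phase, in electronic energy, between the separate, relaxed molecules of the two sides. The blind forecast of -15.0 kcal/mol for the reaction energy in electronic energy between the separate, relaxed molecules of the two sides at ωB97M-V/def2-TZVP//B3LYP-D3(BJ)/def2-SVP in the gas phase proved 6.1 kcal/mol too low. The path itself has a -3.0 kcal/mol reaction energy at ωB97M-V/def2-TZVP//B3LYP-D3(BJ)/def2-SVP in the gas phase, in electronic energy, between the minima at the two ends of the path. It also carries a 1.2 kcal/mol reaction energy at B3LYP-D3(BJ)/def2-SVP in the gas phase, in electronic energy, between the minima at the two ends of the path.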